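The forecaster thought of a very good diene on seeing these structures: `c1cc(ccc1)COc1cccc(/[CH:9]=[CH:4]/C(NO)=O)c1.C1[CH:2]=[CH:6][CH:7]=[CH:1]1.C(=S)(Nc1cc(cc(C(F)(F)F)c1)C(F)(F)F)NC1CCCCC1>>c1c(cccc1OCc1ccccc1)[C@H:9]1[C@H:4](C(=O)NO)[C@H:1]2[CH:7]=[CH:6][C@@H:2]1C2.N(C(=S)Nc1cc(cc(c1)C(F)(F)F)C(F)(F)F)C1CCCCC1`. It reasoned that the cyclopentadiene would be locked in the reactive shape. The forecaster saw the structures, the changing bonds, the method and the questions, but no number.

As drawn, the step is a Diels-Alder reaction of an unsaturated carbonyl compound with a thiourea beside it.

What do the drawn structures themselves say? C4 carries the carbonyl group and C9 the aryl ring. Two bonds form, C9-C2 and C4-C1, and they join the two alkene carbons to the ends of the diene unit. In the product C6-C7 is the one double bond of the new bicyclic skeleton, and C4-C9, C2-C6 and C7-C1 are drawn single. The aryl cyclohexyl thiourea stands unchanged on both sides.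

How high should the barrier be? The forecaster judged the locked diene a help. It reasoned that the aryl group on C9 would make the step harder, because its conjugation with the alkene would be lost and it would hinder approach at C9. The two nitrogen-hydrogen groups of the thiourea were expected to bind the carbonyl oxygen and to win back part of that cost. That gain should be far less than a strong Lewis acid would bring. The forecaster concluded with one value for the barrier.

Which forming bond should be the shorter at the transition state? The forecaster reasoned that the activated carbonyl group would make C9 the electrophilic site and favour C9-C2. It argued that the aryl group would favour C4-C1 by hindering C9 and by stabilising benzylic character. The forecaster expected these effects largely to offset each other. It expected the polar effect to win narrowly, with C9-C2 the shorter of the two.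

Now the energies. In the calculation, the measure is gas-phase electronic energy, from the minimum on the reactant side; in that minimum the molecules form one complex. The neural network potential OrbMol v2 gave both geometries and energies. The potential imitates ωB97M-V with def2-TZVPD. A small network trained on similar steps at the potential's target DFT level corrected both geometries and energies. The reactants face a 20.4 kcal/mol barrier. The blind forecast of 19.0 kcal/mol for the barrier turned out 1.4 kcal/mol too low. Just one starting conformer and arrangement of the partners was followed.

What does the whole step yield? The computation shows an energy of reaction of -18.9 kcal/mol, from one end of the path to the other, where the products remain together as one complex.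

What do the bonds look like at the saddle point? GFN2-xTB gave the Wiberg bond orders. The two forming bonds appear as C9-C2 with a bond order of 0.37 at the transition state and C4-C1 with a bond order of 0.27. Between the alkene carbons lies C4-C9 with a bond order of 1.40. The five-membered ring of the diene shows C2-C6 with a bond order of 1.42, C6-C7 with a bond order of 1.41 and C7-C1 with a bond order of 1.48.

Last come the distances. The product shows C9-C2 measuring 1.57 Å in the path's last minimum and a C4-C1 distance of 1.58 Å at the path's end. The computed saddle point shows a C9-C2 separation of 2.11 Å. The guess of 2.14 Å for C9-C2 lay 0.03 Å too long. The other forming bond shows a C4-C1 length of 2.30 Å in the transition state. The forecast of 2.28 Å for C4-C1 turned out 0.02 Å too short. The drawing leaves out a hydrogen bond from a hydrogen on nitrogen of the aryl cyclohexyl thiourea to a carbonyl oxygen, present at all three points. The carbonyl group on the alkene lies away from the diene (exo), and the other approach is not told here.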